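The question is how high the barrier of the step `FC(F)(F)c1ccc(S[C:2]([O:1][CH2:9][CH:3]=[CH2:8])=[S:5])cc1>>FC(F)(F)c1ccc(S[C:2](=[O:1])[S:5][CH2:8][CH:3]=[CH2:9])cc1` stands and what its transition state looks like.

The forecaster saw the structures, the bonds that change, the level, the medium and what was asked, and it saw no number of the calculation. The step drawn here, read from left to right, is a concerted [3,3] rearrangement of an O-allylic thiono compound to the S-allylic thiolo compound.

In the drawn reactant C2 carries O1, the doubly bonded S5 and a second sulfur atom that leads to the aryl ring with its trifluoromethyl group. O1 bears the allyl chain of C9, C3 and C8, with the double bond between C3 and C8. In the product S5 bears that chain through C8, and the double bond lies between C3 and C9. So S5-C8 forms and O1-C9 breaks. In the same step C2-O1 rises to a double bond, S5-C2 drops to a single bond, C9-C3 rises to a double bond and C3-C8 drops to a single bond. The aryl ring and its sulfur atom stay attached to C2 on both sides.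

The forecaster reasoned that the exchange of a weak carbon-sulfur double bond for a strong carbon-oxygen double bond should make the step clearly downhill. The forecaster inferred from this a transition state that would resemble the reactant, an early one. It argued that large and polarizable sulfur could begin to bond at a long distance. That would also favour an early-looking geometry. The forecaster expected S5-C8 to be still long at the transition state and O1-C9 to be only moderately stretched. The forecaster thought that the carbonyl formation and the electron-poor aryl group should lower the barrier somewhat.

Now the calculation. The reacting atoms O1, C2, S5, C8, C3 and C9 form a ring of six atoms, and the transition state has the chair shape. The saddle point has a single imaginary frequency of 380i cm-1, and the path runs in one stage. O1-C9 makes up 77% of the stretching of the two forming and breaking bonds in the imaginary mode, and S5-C8 makes up 23% of the stretching of the two forming and breaking bonds in the imaginary mode.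

Next come the distances. The calculation starts the breaking bond with O1-C9 measuring 1.44 Å at the reactant end of the path and carries it to O1-C9 measuring 1.91 Å at the transition state. The forecast of 2.05 Å for O1-C9 came out 0.14 Å too long, which counts as a hit. The forming bond ends the path with S5-C8 measuring 1.84 Å at the product end of the path and passes through S5-C8 measuring 2.64 Å at the transition state. The forecast of 2.55 Å for S5-C8 came out 0.09 Å too short, which counts as a hit.

The bond orders give the look of the saddle point. By bond order is meant the Wiberg bond order in the IAO basis, by charge the IAO charge, at B3LYP-D3(BJ)/def2-SVP. The two bonds that form and break show S5-C8 with a bond order of 0.27 at the transition state and O1-C9 with a bond order of 0.41. Around C2 the structure has C2-O1 with a bond order of 1.42 beside S5-C2 with a bond order of 1.43. In the allyl chain stand C9-C3 with a bond order of 1.35 and C3-C8 with a bond order of 1.60. The charge on the oxygen atom runs from -0.28 e on O1 at the reactant end of the path to -0.38 e on O1 at the transition state. The sulfur atom on the other side of the ring runs from -0.13 e on S5 at the reactant end of the path to -0.12 e on S5 at the transition state. S5-C8 has covered 28% of the way to its product bond order, and O1-C9 has covered 54% of the way to its product bond order. The two forming and breaking bonds have made 41% of their change in bond order on average. The calculation assigns the step a synchronicity of 0.68 at the transition state. As for the sequence, along the path S5-C8 lags behind O1-C9. The blind forecast that the transition state would be early does not hold: this is a central transition state.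

The energies remain. Energies are given in electronic energy at ωB97M-V/def2-TZVP//B3LYP-D3(BJ)/def2-SVP in the gas phase, unless something else is named, and a barrier is counted from the reactant at its lowest located minimum. For the step as a whole the calculation gives a -13.3 kcal/mol reaction energy in electronic energy between the separate, relaxed molecules of the two sides at ωB97M-V/def2-TZVP//B3LYP-D3(BJ)/def2-SVP in the gas phase. The surrounding medium enters next. Going from the gas phase to the SMD (solvation model based on density) continuum model of toluene at B3LYP-D3(BJ)/def2-SVP, in electronic energy, lowers the barrier, counted from the reactant at its lowest located minimum, by 1.4 kcal/mol. Going from the gas phase to the SMD (solvation model based on density) continuum model of acetonitrile at B3LYP-D3(BJ)/def2-SVP, in electronic energy, lowers the barrier, counted from the reactant at its lowest located minimum, by 2.4 kcal/mol. Now the height of the barrier itself. With the saddle point and the minima on both sides kept as optimised at B3LYP-D3(BJ)/def2-SVP, the barrier in electronic energy above the reactant at its lowest located minimum in the gas phase comes to 26.5 kcal/mol at B3LYP-D3(BJ)/def2-SVP, 24.6 kcal/mol at B3LYP-D3(BJ)/6-31G(d), 27.6 kcal/mol at PBE0-D3(BJ)/def2-TZVP, 30.7 kcal/mol at ωB97X-D/6-311+G(d,p) and 30.7 kcal/mol at ωB97M-V/def2-TZVP. The blind forecast of 27.0 kcal/mol for the barrier in electronic energy above the reactant at its lowest located minimum at ωB97M-V/def2-TZVP//B3LYP-D3(BJ)/def2-SVP in the gas phase came out 3.7 kcal/mol too low.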